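`[H]/[N:5]=[C:9](\N)[CH2:1][CH2:4][CH:7](C)C`

The reactant carries everything the step uses on one short chain. C9 bears an imine nitrogen, N5, with its own hydrogen, and an amino group, and C9 is bonded to C1. C1 and C4 are two methylene groups in a row, and C4 is joined to C7. C7 bears two methyl groups and a single hydrogen, H7. The reaction as drawn is `[H]/[N:5]=[C:9](\N)[CH2:1][CH2:4][CH:7](C)C>>N[C:9]([NH2:5])=[CH2:1].C[C:7](C)=[CH2:4]`. The right side shows two separate molecules. In `[CH2:1]=[C:9](N)[NH2:5]` two nitrogens sit on C9 and C1 is a methylene end. In `[CH2:4]=[C:7](C)C` two methyl groups sit on C7 and C4 is a methylene end.

Comparing the two sides gives the list of changes. N5-H7 forms, C7-H7 breaks and C4-C1 breaks. C7-C4 rises to a double bond, C9-C1 rises to a double bond and C9-N5 drops to a single bond. At the transition state N5, H7, C7, C4, C1 and C9 form a ring of six atoms.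

What can be anticipated from these structures alone? The forecaster reasoned that a tertiary hydrogen and an imine nitrogen with a lone pair should make hydrogen transfer the easier part of the motion. It reasoned that cleavage of an unactivated carbon-carbon single bond would be the costly part. The forecaster concluded that N5-H7 would change before C4-C1. The forecaster reasoned that the amidine fragment would end up as a diamino-substituted ethylene in an uphill step. It concluded that this uphill character would push the transition state toward the product side. From this the forecaster expected a late transition state. The forecaster assumed that a pericyclic path with a ring of this size would pass through a single saddle. It judged that no stabilized radical or ionic fragment would offer a stopping place, so it expected one stage. The forecaster reasoned that the nitrogen should only modestly reduce the barrier of a retro-ene cleavage on an unactivated chain. From that it guessed a value for the barrier.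

The path itself can now be followed. Energies are given in electronic energy at B3LYP-D3(BJ)/def2-SVP in the gas phase, unless something else is named, and a barrier is counted from the minimum at the reactant end of the path. Throughout, by bond order is meant the Wiberg bond order in the IAO basis, by charge the IAO charge. Three distances carry the account: N5-H7, C7-H7 and C4-C1. These are the bonds marked as forming or breaking, and each point of the path gives their lengths and bond orders.

On the climb, at 25% of the stretch of the path in which the bonds change the electronic energy at B3LYP-D3(BJ)/def2-SVP in the gas phase is 22.3 kcal/mol above the minimum at the reactant end of the path, with N5-H7 at 1.71 Å (bond order 0.10), C7-H7 at 1.09 Å (0.82), C4-C1 at 1.66 Å (0.96).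

The saddle point is the next place to stop. How high does it stand? The calculation arrives at a barrier in electronic energy above the minimum at the reactant end of the path at B3LYP-D3(BJ)/def2-SVP in the gas phase that comes to 56.1 kcal/mol. Beside it stands a barrier in electronic energy above the minimum at the reactant end of the path at ωB97M-V/def2-TZVP//B3LYP-D3(BJ)/def2-SVP in the gas phase that comes to 63.4 kcal/mol. The blind forecast of 49.0 kcal/mol for the barrier in electronic energy above the minimum at the reactant end of the path at B3LYP-D3(BJ)/def2-SVP in the gas phase was 7.1 kcal/mol too low.

Where does this saddle point lie? The transition state lies at 60% of the stretch of the path in which the bonds change. Concerning its place on the path, the blind forecast that the transition state would be late holds: judged by how far the bond changes have come, the transition state is late.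

The state of the bonds at that point comes next. At the transition state, N5-H7 is further along than C4-C1, and at the transition state, C4-C1 is less advanced than C7-H7.

Each bond can also be located by its own progress along the stretch. N5-H7 is half changed at 56% of the stretch of the path in which the bonds change. C7-H7 is half changed at 56% of that stretch. C4-C1 is half changed at 61% of that stretch. As for the sequence, the blind forecast that N5-H7 would change before C4-C1 along the path stays open: the calculation does not settle it. The forecast that the path would run in one stage holds: along the path the bonds change in one stage.

One question remains: where do N5-H7, C7-H7 and C4-C1 stand at the close of the stretch?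

At 100% of the stretch of the path in which the bonds change the electronic energy at B3LYP-D3(BJ)/def2-SVP in the gas phase is 40.5 kcal/mol above the minimum at the reactant end of the path, with N5-H7 at 1.03 Å (bond order 0.88), C7-H7 at 2.10 Å (0.03), C4-C1 at 2.56 Å (0.07). At 100% of that stretch the path is not yet at its end: the energy there lies 14.1 kcal/mol above the minimum at the product end of the path. The calculation gives a 26.4 kcal/mol reaction energy in electronic energy between the minima at the two ends of the path at B3LYP-D3(BJ)/def2-SVP in the gas phase.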